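A: On seeing `c1[c:7](nc(cc1)C(C)(C)N1C=C([C@](c2ccccc2)(C(=O)OC)C1=O)C)[Cl:2].Fc1cc[c:1]([O-:6])cc1>>c1cc(F)cc[c:1]1[O:6][c:7]1cccc(C(C)(C)N2C([C@@](C(OC)=O)(C(=C2)C)c2ccccc2)=O)n1.[Cl-:2]`, the forecaster reasoned that the ring nitrogen next to C7 would make C7 electrophilic and could take up negative charge.

B: How is this step classed?

A: The step is an attack by an anionic nucleophile on an aromatic carbon that carries a halogen.

B: What further help did the forecaster look for in the ring?

A: The forecaster judged that the far substituent would do little electronically. It reasoned that an adduct bearing both oxygen and chlorine on C7 would be poorly stabilised.

B: And the nucleophile?

A: The forecaster thought the phenoxide a delocalised and rather weak nucleophile. It reasoned that O6 would have to come in close to push enough charge into the ring, so C7-O6 should be fairly advanced at the saddle point.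

B: What about the chlorine?

A: The forecaster expected chloride to leave in one concerted event with the attack, and it expected a moderate stretch of C7-Cl2.

B: How did it reach a height for the barrier?

A: The forecaster argued that the partners would be well bound in the gas phase and would lose part of that binding at the saddle point. It reasoned that the localised phenoxide charge would help in the gas phase, while it expected the phenoxide's delocalisation and the disrupted pyridine ring to cost energy.

B: Now the calculation. How high is the barrier?

A: The neural network potential OrbMol v2 produced the energies and structures. For the energies, the measure is gas-phase electronic energy, from the complex of the two partners. The computation shows a 21.5 kcal/mol barrier, and the blind forecast of 20.0 kcal/mol for the barrier proved 1.5 kcal/mol too low. A single arrangement and conformer of the partners was followed, and a lower one is not ruled out.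

B: And the energy of the whole step?

A: This step has a reaction energy of -15.6 kcal/mol, from one end of the path to the other, with the products still together as one complex.

B: Which bond comes next?

A: Take the new bond to O6. The computation shows C7-O6 measuring 1.78 Å at the transition state, and the forecast of 1.85 Å for C7-O6 came out 0.07 Å too long. The optimised structures also give C7-O6 at 1.38 Å at the product end of the path.

B: What do the bond orders say?

A: Here GFN2-xTB supplied both the charges and the Wiberg bond orders. The saddle point carries C7-O6 with a bond order of 0.47 in the transition structure, beside C7-Cl2 with a bond order of 0.86.

B: And the bond from O6 into its own ring?

A: That one appears as C1-O6 with a bond order of 1.20.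

B: Where does the charge stand?

A: The 4-fluorophenoxide has given up electron density at the saddle point, and the substrate has taken up electron density at the saddle point.

B: Which leaves the length of the bond to chlorine.

A: The computed geometries have C7-Cl2 measuring 1.76 Å at the reactant end. Next comes C7-Cl2 at 1.81 Å at the saddle, and the guess of 2.10 Å for C7-Cl2 turned out 0.29 Å too long. The potential stands in for ωB97M-V with def2-TZVPD. To agree with DFT on like steps, the energy of the saddle point was lowered by three tenths of a kcal/mol.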